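What does the drawing itself allow one to say? It shows this: `C[C@@H:7]([CH2:1][OH:9])[CH2:2][CH3:3]>>[CH4:3].C[CH:7]=[CH2:2].[O:9]=[CH2:1]`. In the reactant `C[C@@H:7]([CH2:1][OH:9])[CH2:2][CH3:3]`, C7 is a branch point, and as drawn it is a stereocentre. It carries one hydrogen, an unlabelled methyl group, the arm through C1 and the arm through C2. The arm through C1 is a hydroxymethyl group: O9 sits on C1, and H9 sits on O9. The arm through C2 is an ethyl group, with C3 as its methyl carbon. The reactant as drawn has no ring, no formal charge and no double bond.

And the other side? It holds three molecules: methane `[CH4:3]`, propene `[CH2:2]=[CH:7]C` and formaldehyde `[CH2:1]=[O:9]`. The labels say where each atom goes. C3 leaves with H9 as methane, C7 and C2 end up in propene, and C1 and O9 end up in formaldehyde.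

Which bonds must change for that? One bond forms, C3-H9, and three break: O9-H9, C7-C1 and C3-C2. C1-O9 rises to a double bond, and C2-C7 rises to a double bond. H9, O9, C1, C7, C2 and C3 are the reacting atoms, and at the transition state they form a ring of six atoms. A drawing gives connections. It gives neither energies nor the sequence of events.

What should one expect from these structures alone? The forecaster reasoned that one molecule going to three fragments would be strongly endothermic, and it concluded that the transition state should lie late. The heavy-atom bonds should then be much stretched at that point, with the new double bonds largely formed. The forecaster expected C3-C2 to change before O9-H9, because the methyl carbon would have to loosen and flatten before it could accept H9. The forecaster assumed that H9 would stay on O9 until the carbonyl at C1 was ready to take over the electron density. The forecaster pictured a path in two stages: the skeleton would unzip at the two carbon-carbon bonds and then the hydrogen would jump. The forecaster expected a barrier dominated by the breaking of two unactivated carbon-carbon bonds. Neither the hydroxyl group on C1 nor the methyl group on C7 should lower it by much.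

What has to be known to test any of this? Three things: how high the path climbs, where its top lies, and how the bonds move along it. The numbers need a convention. Barriers are counted from the minimum at the reactant end of the path; unless something else is named they are given in electronic energy, in the gas phase, at B3LYP-D3(BJ)/def2-SVP. By bond order is meant the Wiberg bond order in the IAO basis, by charge the IAO charge.

Four bonds carry the question: C3-H9, O9-H9, C7-C1 and C3-C2. What are their lengths and bond orders close to the top of the energy profile? 51% into the stretch of the path in which the bonds change, the electronic energy at B3LYP-D3(BJ)/def2-SVP in the gas phase stands at 90.0 kcal/mol above the minimum at the reactant end of the path; C3-H9 is 1.30 Å long (bond order 0.52), O9-H9 is 1.30 Å long (0.36), C7-C1 is 1.78 Å long (0.67), C3-C2 is 2.37 Å long (0.36).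

How high is the top itself? The calculation arrives at a barrier in electronic energy above the minimum at the reactant end of the path at B3LYP-D3(BJ)/def2-SVP in the gas phase that comes to 90.2 kcal/mol. Beside it stands a barrier in electronic energy above the minimum at the reactant end of the path at ωB97M-V/def2-TZVP//B3LYP-D3(BJ)/def2-SVP in the gas phase that comes to 97.3 kcal/mol. The blind forecast of 75.0 kcal/mol for the barrier in electronic energy above the minimum at the reactant end of the path at B3LYP-D3(BJ)/def2-SVP in the gas phase lies 15.2 kcal/mol under the calculated value.

Where on the path does this top lie? The transition state comes at 53% of the stretch of the path in which the bonds change. The blind forecast that the transition state would be late does not hold: judged by how far the bond changes have come, the transition state is central.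

Do the bonds change in one go, or one after the other? Each bond has its own midpoint, and the two carbon-carbon bonds deserve separate attention. C3-C2 is half changed at 47% of the stretch of the path in which the bonds change, and O9-H9 is half changed at 49% of that stretch. As to the sequence, the blind forecast that C3-C2 would change before O9-H9 along the path stays open: the calculation does not settle it. The remaining pair comes next: C3-H9 is half changed at 50% of the stretch of the path in which the bonds change, and C7-C1 is half changed at 60% of that stretch. The blind forecast that the path would run in two stages does not hold: along the path the bonds change in one stage.

What of C7-C1 at the saddle point? At the transition state, C7-C1 is less advanced than C3-C2, and at the transition state, C7-C1 is less advanced than C3-H9.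

What is left of the four bonds on the far side of the top? 99% into the stretch of the path in which the bonds change, the electronic energy at B3LYP-D3(BJ)/def2-SVP in the gas phase stands at 58.0 kcal/mol above the minimum at the reactant end of the path; C3-H9 is 1.08 Å long (bond order 0.91), O9-H9 is 1.81 Å long (0.04), C7-C1 is 2.29 Å long (0.11), C3-C2 is 2.71 Å long (0.02). At 99% of that stretch the path is not yet at its end: the energy there lies 25.7 kcal/mol above the minimum at the product end of the path. The step carries a reaction energy in electronic energy between the minima at the two ends of the path at B3LYP-D3(BJ)/def2-SVP in the gas phase that comes to 32.3 kcal/mol.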